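In the reaction drawn as `c1ccc([N+:5](=[CH2:1])[O-:2])cc1.c1cc([C:3]#[CH:4])ccn1>>c1ccc([N:5]2[CH2:1][CH:4]=[C:3](c3ccncc3)[O:2]2)cc1`, two bonds have to be made: C1-C4 and O2-C3. Each of them joins one molecule to the other. One partner is `[CH2:1]=[N+:5]([O-:2])c1ccccc1`, in which C1 is a methylene end doubly bonded to N5, N5 carries the phenyl ring and a formal positive charge, and O2 sits on N5 with a formal negative charge. The other partner, here `[CH:4]#[C:3]c1ccncc1`, has C3 and C4 joined by a triple bond, with a hydrogen on C4 and the group that varies on C3. Drawn side by side, the two sides keep every existing link between atoms. C1-N5 drops to a single bond. C4-C3 is drawn triple on the left and double on the right. The product `[CH:4]1=[C:3](c2ccncc2)[O:2][N:5](c2ccccc2)[CH2:1]1` holds a ring of five atoms: C1, C4, C3, O2 and N5. The reacting atoms form a ring of five atoms at the transition state in all five members.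

The members differ only in the group on C3, a six-membered ring in every case, joined to C3 through a ring carbon. The compound above is the 4-pyridyl member, with a nitrogen atom opposite that attachment carbon. Three members carry one halogen, each at its own place: `C#Cc1ccccc1F`, the 2-fluorophenyl member, has fluorine on the ring carbon next to the attachment carbon; `C#Cc1cccc(Cl)c1`, the 3-chlorophenyl member, has chlorine two ring bonds away from it; `C#Cc1ccc(Br)cc1`, the 4-bromophenyl member, has bromine on the opposite carbon. In `C#Cc1c(F)c(F)c(F)c(F)c1F`, the pentafluorophenyl member, fluorine stands on all five remaining ring carbons. Every one of these changes lies outside the ring of reacting atoms, and the other partner stays `C=[N+]([O-])c1ccccc1` throughout.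

Four questions are open. How high is the barrier in each member? What does the whole step amount to in energy? How far has each new bond come at the transition state? What charge does C4 carry there?

For the energies below, unless something else is named, barriers are counted from the separated molecules and given in electronic energy, in the gas phase, at ωB97M-V/def2-TZVP//B3LYP-D3(BJ)/def2-SVP. Start with the ring that holds nitrogen and the ring with fluorine beside the attachment carbon. The barrier in electronic energy above the separated molecules at ωB97M-V/def2-TZVP//B3LYP-D3(BJ)/def2-SVP in the gas phase for the 4-pyridyl member, 8.6 kcal/mol, and that for the 2-fluorophenyl member, 9.4 kcal/mol, are about the same. With chlorine two ring bonds out, the calculation gives a barrier of 9.0 kcal/mol in electronic energy above the separated molecules at ωB97M-V/def2-TZVP//B3LYP-D3(BJ)/def2-SVP in the gas phase for the 3-chlorophenyl member. Bromine on the opposite carbon and the five fluorines are the next pair to set side by side. The barrier in electronic energy above the separated molecules at ωB97M-V/def2-TZVP//B3LYP-D3(BJ)/def2-SVP in the gas phase for the pentafluorophenyl member, 7.8 kcal/mol, is lower than that for the 4-bromophenyl member, 8.9 kcal/mol. Over all five, the calculation finds a range of 1.6 kcal/mol between the lowest and the highest value of the barrier in electronic energy above the separated molecules at ωB97M-V/def2-TZVP//B3LYP-D3(BJ)/def2-SVP in the gas phase in the series.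

What of the whole step, from the separate molecules to the closed ring? The ring that holds nitrogen comes to a reaction energy of -54.9 kcal/mol in electronic energy between the separate, relaxed molecules of the two sides at ωB97M-V/def2-TZVP//B3LYP-D3(BJ)/def2-SVP in the gas phase for the 4-pyridyl member. The three halogen placements come to a reaction energy of -54.9 kcal/mol in electronic energy between the separate, relaxed molecules of the two sides at ωB97M-V/def2-TZVP//B3LYP-D3(BJ)/def2-SVP in the gas phase for the 2-fluorophenyl member, a reaction energy of -54.5 kcal/mol in electronic energy between the separate, relaxed molecules of the two sides at ωB97M-V/def2-TZVP//B3LYP-D3(BJ)/def2-SVP in the gas phase for the 3-chlorophenyl member and a reaction energy of -54.3 kcal/mol in electronic energy between the separate, relaxed molecules of the two sides at ωB97M-V/def2-TZVP//B3LYP-D3(BJ)/def2-SVP in the gas phase for the 4-bromophenyl member. The five fluorines come to a reaction energy of -53.4 kcal/mol in electronic energy between the separate, relaxed molecules of the two sides at ωB97M-V/def2-TZVP//B3LYP-D3(BJ)/def2-SVP in the gas phase for the pentafluorophenyl member.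

Turning to the saddle points themselves, charges are IAO charges and bond orders are Wiberg bond orders in the IAO basis, at B3LYP-D3(BJ)/def2-SVP. The transition state is early in all five members. Which of the two new bonds has come further in each member? The optimised structure has 2.15 Å for C1-C4 and 2.34 Å for O2-C3 at the transition state of the 4-pyridyl member, and C1-C4 is further along than O2-C3 at the transition state of the 4-pyridyl member. With fluorine next to the attachment carbon, the distances are 2.13 Å for C1-C4 and 2.39 Å for O2-C3 at the transition state of the 2-fluorophenyl member, and at the transition state of the 2-fluorophenyl member, C1-C4 is further along than O2-C3. With chlorine two ring bonds away, the geometry shows 2.15 Å for C1-C4 and 2.35 Å for O2-C3 at the transition state of the 3-chlorophenyl member, and at the transition state of the 3-chlorophenyl member, C1-C4 is further along than O2-C3. Bromine on the opposite carbon goes with 2.17 Å for C1-C4 and 2.30 Å for O2-C3 at the transition state of the 4-bromophenyl member. The five fluorines give 2.11 Å for C1-C4 and 2.38 Å for O2-C3 at the transition state of the pentafluorophenyl member, and C1-C4 is further along than O2-C3 at the transition state of the pentafluorophenyl member.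

C4 is the carbon that bears the hydrogen and takes up the new bond to C1. What charge does it carry at that point, member by member? In rising order of the charge on C4 at the transition state: the 4-bromophenyl member, -0.24 e, and the 2-fluorophenyl member, -0.23 e, and the 3-chlorophenyl member, -0.23 e, and the 4-pyridyl member, -0.23 e, about the same; the pentafluorophenyl member, -0.20 e.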